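`[CH:8]#[CH:1].C[B:4](C)[Cl:6]`

Start with what sits where. Each alkyne carbon in `[CH:8]#[CH:1]` carries one hydrogen and nothing else, so C8 and C1 differ as drawn by their labels alone. B4 in `C[B:4](C)[Cl:6]` has three neighbours: two methyl groups and the chlorine Cl6. That is the whole list of groups at the reacting atoms: one hydrogen on each alkyne carbon, two methyl groups on boron, and the chlorine on boron. The methyl groups are the only carbon groups in the step that stand outside the alkyne.

With labels on both sides, the step is `[CH:8]#[CH:1].C[B:4](C)[Cl:6]>>C[B:4](C)/[CH:8]=[CH:1]\[Cl:6]`.

The step drawn here, read from left to right, is a haloboration of an alkyne, boron and the halogen adding to one side over four centres.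

Now the bookkeeping, atom by atom. B4 starts out bonded to Cl6, and in the product that link is gone, so B4-Cl6 breaks. B4 is bonded to C8 in the product, so C8-B4 forms. Cl6 ends up on the other alkyne carbon, so C1-Cl6 forms. That makes two bonds formed and one broken, and all three lie among the same four atoms: C8, C1, B4 and Cl6. The link between the two alkyne carbons, C8-C1, is drawn triple in the reactant and double in the product.

Everything else stays put. Both methyl groups are on B4 on each side of the arrow, and each hydrogen stays on its own carbon. Two molecules go in, one comes out, and every atom of both is kept.

Reading the product `C[B:4](C)/[CH:8]=[CH:1]\[Cl:6]` atom by atom: C8 bears the dimethylboryl group and one hydrogen, and C1 bears the chlorine and one hydrogen. Boron has three neighbours on both sides of the arrow, and the one that changes is the chlorine, replaced by the carbon C8. The drawing places B4 and Cl6 on the same side of the C8-C1 double bond.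

At B3LYP-D3(BJ)/def2-SVP in the gas phase: electronic energies, counted from the complex of the two partners; a bond's progress is the share made of its change in Wiberg bond order between the path's two ends.

The step has a barrier of 20.3 kcal/mol and a reaction energy of -13.0 kcal/mol.

The saddle point has C8-B4 at 1.74 Å (bond order 0.59), C1-Cl6 at 2.43 Å (bond order 0.25) and B4-Cl6 at 2.01 Å (bond order 0.73).

40%: so far, on the mean, the three forming and breaking bonds have come at the saddle point; over 35 steps of the class, computed alike, the median is 41%, and the middle eight tenths run from 36% to 46%: this step lies inside that span.

Halved at the median of their reaction energies, -12.2 kcal/mol, these steps show a median of 40% at the saddle points of the more downhill half and of 43% in the other half: in this class the bonds have come less far at the saddle points of the more downhill steps; this step is of the more downhill half.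

Its class beside two others computed alike, in the order of their median reaction energies; each gives that median and the median of how far the bonds have come at the saddle points: 61 steps of the kind a 1,3-dipolar cycloaddition of a nitrile sulfide to a nitrile: -51.8 kcal/mol, 19%; this step's own class, 35 steps: -12.2 kcal/mol, 41%; 113 steps of the kind a loss of dihydrogen from a cyclohexa-1,4-diene to an arene: -2.4 kcal/mol, 48%.

Within 5 points of the median of this step's class: there lie eight of ten or more of its steps, and so much a next step of the class has to allow for; less far the more downhill that next step is.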